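Start with what sits around the reacting carbons in `C[C@@:2](C1OCCO1)([CH2:9][CH:8]=[CH2:1])[CH:6]=[CH2:5]`. C2 is a quaternary carbon that carries a methyl group, a five-membered cyclic acetal ring, a vinyl arm running through C6 to C5, and an allyl arm that begins at C9 and runs through C8 to C1. To reach `C/[C:2](C1OCCO1)=[CH:6]/[CH2:5][CH2:1][CH:8]=[CH2:9]`, C9-C2 breaks and C1-C5 forms. C2-C6 rises to a double bond and C6-C5 drops to a single bond. On the allyl side, C8-C9 rises to a double bond and C1-C8 drops to a single bond. The reacting atoms make a ring of six atoms at the transition state, and its shape is a boat.

The forecaster reasoned that the reactant holds two terminal alkenes with one substituent each, while the product would swap one of them for an alkene with three substituents. It reasoned that such an alkene should be the more stable one, and that turning the quaternary carbon into a flat one should release some energy as well. The step was therefore expected to run clearly downhill. For the barrier, the forecaster reasoned that a boat should cost more than the chair of the parent rearrangement. The substituents on C2 were expected to give some of that back, and the acetal was thought to help only slightly.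

Now the energies need a convention: barriers are counted from the reactant at its lowest located minimum; unless something else is named they are given in electronic energy, in the gas phase, at ωB97M-V/def2-TZVP//B3LYP-D3(BJ)/def2-SVP. For this boat saddle point the calculation finds a barrier in electronic energy above the reactant at its lowest located minimum at ωB97M-V/def2-TZVP//B3LYP-D3(BJ)/def2-SVP in the gas phase that comes to 48.9 kcal/mol. On the height of the climb, the blind forecast of 38.0 kcal/mol for the barrier in electronic energy above the reactant at its lowest located minimum at ωB97M-V/def2-TZVP//B3LYP-D3(BJ)/def2-SVP in the gas phase lies 10.9 kcal/mol under the calculated value. The balance between the two sides comes out as a 1.1 kcal/mol reaction energy in electronic energy between the separate, relaxed molecules of the two sides at ωB97M-V/def2-TZVP//B3LYP-D3(BJ)/def2-SVP in the gas phase. The blind forecast of -7.0 kcal/mol for the reaction energy in electronic energy between the separate, relaxed molecules of the two sides at ωB97M-V/def2-TZVP//B3LYP-D3(BJ)/def2-SVP in the gas phase lies 8.1 kcal/mol under the calculated value.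

The same saddle point can be quoted in other kinds of energy. With the vibrations included, going from electronic energy to electronic energy with zero-point energy at B3LYP-D3(BJ)/def2-SVP in the gas phase lowers the barrier, counted from the reactant at its lowest located minimum, by 1.1 kcal/mol. As for the enthalpy, going from electronic energy to enthalpy at B3LYP-D3(BJ)/def2-SVP in the gas phase lowers the barrier, counted from the reactant at its lowest located minimum, by 1.6 kcal/mol. Then comes the free energy: going from electronic energy to free energy (harmonic, 1 atm) at B3LYP-D3(BJ)/def2-SVP in the gas phase moves the barrier, counted from the reactant at its lowest located minimum, by 0.0 kcal/mol, which counts as about the same. In the treatment of low modes after Grimme, the entropy of each vibration is placed between that of a harmonic oscillator and that of a free rotor, closer to the rotor the softer the vibration, while zero-point energy and enthalpy stay harmonic. Handled that way, the step has a barrier in free energy (low modes after Grimme, 1 atm) above the reactant at its lowest located minimum at ωB97M-V/def2-TZVP//B3LYP-D3(BJ)/def2-SVP in the gas phase that comes to 48.5 kcal/mol. At the other standard state it has a barrier in free energy (low modes after Grimme, 1 M) above the reactant at its lowest located minimum at ωB97M-V/def2-TZVP//B3LYP-D3(BJ)/def2-SVP in the gas phase that comes to 48.5 kcal/mol.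

Now the method on fixed geometries: the barrier in electronic energy above the reactant at its lowest located minimum in the gas phase, always with the saddle point and the minima on both sides as optimised at B3LYP-D3(BJ)/def2-SVP, comes to 40.1 kcal/mol at B3LYP-D3(BJ)/def2-SVP, 39.3 kcal/mol at B3LYP-D3(BJ)/6-31G(d), 46.6 kcal/mol at M06-2X/def2-TZVP, 48.4 kcal/mol at ωB97X-D/6-311+G(d,p) and 48.9 kcal/mol at ωB97M-V/def2-TZVP. Against the geometry's own method, set against B3LYP-D3(BJ)/def2-SVP, B3LYP-D3(BJ)/6-31G(d)//B3LYP-D3(BJ)/def2-SVP moves the barrier, counted from the reactant at its lowest located minimum, by 0.8 kcal/mol, which counts as about the same, both in electronic energy in the gas phase. Next in the row, set against B3LYP-D3(BJ)/def2-SVP, M06-2X/def2-TZVP//B3LYP-D3(BJ)/def2-SVP raises the barrier, counted from the reactant at its lowest located minimum, by 6.5 kcal/mol, both in electronic energy in the gas phase. Then, set against B3LYP-D3(BJ)/def2-SVP, ωB97X-D/6-311+G(d,p)//B3LYP-D3(BJ)/def2-SVP raises the barrier, counted from the reactant at its lowest located minimum, by 8.3 kcal/mol, both in electronic energy in the gas phase.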